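`Clc1ccccc1/[CH:7]=[CH:1]/[CH2:6][SiH3:9]>>Clc1ccccc1[C@@H:7]([SiH3:9])[CH:1]=[CH2:6]`

`FC(F)(F)c1ccc(/[CH:7]=[CH:1]/[CH2:6][SiH3:9])cc1>>FC(F)(F)c1ccc([C@@H:7]([CH:1]=[CH2:6])[SiH3:9])cc1`

The two reactions shown share their class: either one, taken from left to right as drawn, is a 1,3-silyl shift of an allylsilane.

The single change between the two reactions is the ring substituent of the aryl group on C7: a chlorine atom ortho to the ring carbon bonded to C7 in the 2-chlorophenyl member, a trifluoromethyl group para to that ring carbon in the 4-(trifluoromethyl)phenyl member. On the left-hand side of each reaction, the silicon atom Si9 of a silyl group is bonded to the methylene carbon C6, C6 is bonded to C1, and C1 is joined to C7 by a double bond. On the right-hand side, Si9 is bonded to C7, which bears the aryl group, a hydrogen atom and C1, while C1 and C6 make up a terminal vinyl group. The same bonds differ between the two sides in both members: Si9-C7 is a new bond, Si9-C6 is lost, C1-C7 drops to a single bond, and C6-C1 rises to a double bond. The aryl group sits on C7 on both sides, directly on an atom whose bonds change; the chlorine atom and the trifluoromethyl group sit on the ring, further off.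

A difference of 1.0 kcal/mol or less is too close to call; above that, the lower reaction energy is the more negative or less positive one; what is compared throughout is the electronic reaction energy at B3LYP-D3(BJ)/def2-SVP; the same structures, those optimised in the gas phase, are used in both media; both reaction energies are defined alike: the difference between the reactant and the product, each at its lowest located minimum, with the left-hand side subtracted.

In the gas phase the 2-chlorophenyl member shows a reaction energy of 5.2 kcal/mol, the 4-(trifluoromethyl)phenyl member one of 6.5 kcal/mol, so that the 2-chlorophenyl member lies 1.3 kcal/mol lower.

The 2-chlorophenyl member has a reaction energy of 5.3 kcal/mol in a conductor-like polarizable continuum model of toluene, the 4-(trifluoromethyl)phenyl member one of 6.5 kcal/mol; the 2-chlorophenyl member's reaction energy is the lower of the two, by 1.2 kcal/mol.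

Subtracting the 2-chlorophenyl member's reaction energy from the 4-(trifluoromethyl)phenyl member's gives the energy of a formal exchange: the 4-(trifluoromethyl)phenyl member's reaction forwards, the 2-chlorophenyl member's backwards.

From the gas phase to the conductor-like model of toluene, +0.1 kcal/mol is the shift of the 2-chlorophenyl member's reaction energy and 0.0 kcal/mol that of the 4-(trifluoromethyl)phenyl member's; the difference between the two changes by 0.1 kcal/mol, from +1.3 kcal/mol to +1.2 kcal/mol.

For this class the count runs over 241 pairs, which draw on 183 reactions: a reaction energy shifts by 0.1 kcal/mol in the median, a difference by 0.1 kcal/mol (sizes only); eight in ten differences change by 0.3 kcal/mol at most; ranking is possible in the gas phase for 133 pairs: in the conductor-like model of toluene the ranking comes out the same in 127, opposite in none, too close to call in 6; this pair is part of that count.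

Given a further pair from this class, carry the difference in the gas phase over unchanged; eight times out of ten the difference in the conductor-like model of toluene lies within 0.3 kcal/mol of that; of the 133 ranked pairs the ranking survives in 127; in this class one reaction energy alone shifts no more than a difference changes: 0.1 kcal/mol against 0.1 kcal/mol in the median; agreement between the two settings is counted; the accuracy of the continuum model is a separate matter.

Carried over unchanged, this pair's difference would be off by 0.1 kcal/mol, within the 0.3 kcal/mol allowed; the 2-chlorophenyl member stays the lower member, in the gas phase and in the conductor-like model of toluene.

How often such an estimate holds was counted on some computed cases of the class; for further cases it may hold less often.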